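In `C[C:7](=O)[N:5](C)/[CH:2]=[N:8]/c1ccoc1>>C[C:7](=O)[N:8](c1ccoc1)/[CH:2]=[N:5]/C` the bond to be made is C7-N8 and the bond to be broken is C7-N5. As drawn, from left to right, this step is a 1,3-shift of an acyl group between the two nitrogens of an amidine. The backbone of the reactant is the chain N5, C2, N8. C2 stands in the middle and carries one hydrogen, with a single bond to N5 and a double bond to N8. N5 carries three carbons: C2, a methyl group and C7. C7 is the carbonyl carbon of an acetyl group, so besides N5 it bears a methyl group and a doubly bonded oxygen. N8 carries C2 and a furan ring, bonded through a ring carbon that has no direct bond to the ring oxygen. The ring has five atoms, four carbons and one oxygen, and it is drawn the same on both sides of the arrow. Neither nitrogen bears a hydrogen on either side. Two changes of bond order go with the transfer of the acetyl group: C2-N8 drops to a single bond and N5-C2 rises to a double bond. C7 keeps its methyl group and its oxygen, and C2 keeps its hydrogen. New in the product are the C7-N8 bond, which puts the acetyl group and the furan ring on the same nitrogen as C2, and the double bond N5-C2, which leaves N5 with the methyl group as its one other substituent. Gas phase, electronic energies, barriers from the reactant at its lowest located minimum; the geometries come from B3LYP-D3(BJ)/def2-SVP. At B3LYP-D3(BJ)/def2-SVP this step's barrier is 41.1 kcal/mol, at B3LYP-D3(BJ)/def2-TZVP 40.3 kcal/mol: a move by -0.8 kcal/mol. For that change the class's median is +0.2 kcal/mol over 59 steps computed alike; eight of ten lie between -0.4 kcal/mol and +1.0 kcal/mol; this step lies under the lower end of that span. The class's median move, +0.2 kcal/mol, is small: what counts on a next step of this class computed alike is the allowance: the barrier at B3LYP-D3(BJ)/def2-SVP with the median added came within 0.8 kcal/mol of the barrier at B3LYP-D3(BJ)/def2-TZVP in eight of ten or more of these steps. For this step the sum is 41.3 kcal/mol and the barrier at B3LYP-D3(BJ)/def2-TZVP 40.3 kcal/mol: 1.0 kcal/mol apart, outside the allowance; with nothing added the two barriers lie 0.8 kcal/mol apart; this step is itself among the 59 steps counted.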